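`N#CC[C:4]1=[CH:6][CH2:8][N:9]=[N:5][C@H:1]1c1ccccc1>>N#CC/[C:4]([CH:6]=[CH2:8])=[CH:1]\c1ccccc1.[N:9]#[N:5]`

`F[C:4]1=[CH:6][CH2:8][N:9]=[N:5][C@H:1]1c1ccccc1>>F/[C:4]([CH:6]=[CH2:8])=[CH:1]\c1ccccc1.[N:9]#[N:5]`

As drawn, from left to right, either reaction is a retro-Diels-Alder loss of dinitrogen from a 3,6-dihydropyridazine to a diene.

Same skeleton in the cyanomethyl member and the fluoro member: a six-membered ring holding two neighbouring nitrogens joined by a double bond. Going round the ring by labels: C1, C4, C6, C8, N9, N5, then back to C1. C1 is a stereocentre carrying the phenyl group and one hydrogen, C6-C4 is the ring's carbon-carbon double bond, and C8 is a methylene.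

The bonds, same for both: C8-N9 breaks and C1-N5 breaks, and these are the two ring bonds from carbon to nitrogen. No bond forms between atoms that start apart. Reading the drawn product against the reactant, N5-N9 rises to a triple bond, C8-C6 rises to a double bond, C4-C1 rises to a double bond, and C6-C4 drops to a single bond.

The one change is the group on C4. In the cyanomethyl member that group is a methylene bearing a cyano group, attached to C4 through the methylene carbon. In the fluoro member a fluorine sits directly on C4. Neither breaking bond touches C4, but C4 is the direct neighbour of C1, which is an atom that loses its bond to N5.

Products: an open-chain diene running C8, C6, C4, C1, with the methylene end at C8, the phenyl group on C1 and the varied group on C4, plus one molecule of dinitrogen made of N5 and N9.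

The barriers are told at B3LYP-D3(BJ)/def2-SVP, in the gas phase, all of them; the two barriers have one kind of zero: the reactant at its lowest located minimum; gaps of 1.0 kcal/mol or less are left uncalled; both kinds of energy are asked on one set of geometries, optimised at B3LYP-D3(BJ)/def2-SVP, with the harmonic frequencies from there; a free energy here means 298.15 K and an ideal gas at 1 atm for every molecule.

In electronic energy, the cyanomethyl member has a barrier of 8.5 kcal/mol and the fluoro member one of 6.7 kcal/mol; between the two lies a gap of 1.8 kcal/mol, the fluoro member being the lower.

In free energy one finds a barrier of 6.8 kcal/mol for the cyanomethyl member and of 5.1 kcal/mol for the fluoro member, a gap of 1.7 kcal/mol with the fluoro member as the lower.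

The cyanomethyl member's barrier moves by -1.7 kcal/mol from electronic energy to free energy, the fluoro member's by -1.6 kcal/mol; with its sign, as the fluoro member's barrier less the cyanomethyl member's, the gap reads -1.8 kcal/mol and then -1.7 kcal/mol: a move of 0.1 kcal/mol.

With 315 pairs of 253 reactions of this class counted, barriers move by 1.8 kcal/mol in the median, gaps by 0.4 kcal/mol, each taken without its sign; in eight of ten pairs the gap moves by 0.7 kcal/mol at most; where the gap is called in electronic energy, in 144 pairs, the order holds in free energy in 120, turns in none and is too close to call in 24; this pair is among those counted.

Should a further pair of this class come up, the gap in free energy is usually found within 0.7 kcal/mol of the gap in electronic energy; the barriers themselves move at least twice as far: 1.8 kcal/mol in the median against 0.4 kcal/mol; these numbers leave aside how near the harmonic treatment comes to the truth.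

Here the gap moves by 0.1 kcal/mol and so lies within the 0.7 kcal/mol that eight of ten keep; the order of the two holds, with the fluoro member the lower in electronic energy as in free energy.

How often such an estimate holds was counted on some computed cases of the class; for further cases it may hold less often.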